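The forecaster in this case had the drawn structures, the bonds marked to change, the level and the medium in front of it. It could not see any length, any bond order or any energy from the calculation. What it could see was this step: `C/[C:8](=[CH:5]/[C:7](C(F)(F)F)=[O:6])[O:3][C:4](=O)c1ccccc1F>>C[C:8](/[CH:5]=[C:7](/C(F)(F)F)[O:6][C:4](=O)c1ccccc1F)=[O:3]`.

As drawn, from left to right, this step is a 1,5-shift of an acyl group between the two oxygens of an enol ester of a 1,3-dicarbonyl compound.

The drawing can be read before any calculation. C4 is the carbonyl carbon of the fluorobenzoyl group, and it is bonded to O3 on the left and to O6 on the right. O3 sits on C8, which also carries the methyl group. O6 sits on C7, which also carries the trifluoromethyl group, and C5 links C7 and C8. O6-C4 forms and O3-C4 breaks. Along the chain, C5-C8 drops to a single bond and C7-C5 rises to a double bond. O6-C7 drops to a single bond and C8-O3 rises to a double bond.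

The forecaster pictured a concerted shift in which C4 would be bound partly to both oxygens while the double bonds of the chain relocated. It reasoned that no charge separation would be needed beyond the polarization already present. The forecaster argued that the barrier would be set mainly by bending the two oxygens toward a common carbon and by losing conjugation in the benzoyl ester as C4 became tetrahedral-like. It also reasoned that the trifluoromethyl group would make O6 a poorer nucleophile. O6-C4 should therefore be somewhat longer than O3-C4 at the saddle point, with both bonds partial. The forecaster concluded that the transition state would sit near the middle of the path.

The structures come first. The optimised saddle point has a single imaginary frequency of 370i cm-1, and the path has a single stage.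

Take the bond that forms. The calculation places an O6-C4 distance of 1.76 Å at the transition state, on the way to an O6-C4 distance of 1.39 Å at the product end of the path. The blind forecast of 2.05 Å for O6-C4 at the transition state was 0.29 Å too long.

The bond that breaks starts from an O3-C4 distance of 1.38 Å at the reactant end of the path and stands at an O3-C4 distance of 1.77 Å at the transition state. The forecast of 1.90 Å for O3-C4 was 0.13 Å too long, which counts as a hit. Set side by side, O6-C4 at the transition state, 1.76 Å, and O3-C4, 1.77 Å, are about the same.

Distances are one measure of the saddle point, and electron sharing is another. Bond orders are Wiberg bond orders in the IAO basis and charges are IAO charges, at B3LYP-D3(BJ)/def2-SVP. Around the migrating carbon the computed structure has an O6-C4 bond order of 0.45 at the transition state and an O3-C4 bond order of 0.45. The chain between the oxygens carries a C7-C5 bond order of 1.41 and a C5-C8 bond order of 1.29. Its two end links carry a C8-O3 bond order of 1.45 and an O6-C7 bond order of 1.41.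

How far has the shift come at this point? O6-C4 stands at 47% of its change in bond order, and O3-C4 stands at 54% of its change in bond order. On average the two forming and breaking bonds stand at 51% of their change in bond order, and the calculation assigns a synchronicity of 0.93 at the transition state. The motion across the saddle point tells of the same two bonds: of the stretching of the two forming and breaking bonds in the imaginary mode, O6-C4 makes up 49%. The blind forecast that the transition state would be central holds: the saddle point is central.

The energies remain. Unless something else is named, an energy here is an electronic energy at PBE0-D3(BJ)/def2-SVP on geometries from B3LYP-D3(BJ)/def2-SVP in the gas phase, and a barrier is counted from the reactant at its lowest located minimum. The two ends of the step are separated by a reaction energy of 0.7 kcal/mol in electronic energy between the separate, relaxed molecules of the two sides at PBE0-D3(BJ)/def2-SVP//B3LYP-D3(BJ)/def2-SVP in the gas phase.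

For the height of the climb, keeping the structures of the saddle point and of the minima on both sides as B3LYP-D3(BJ)/def2-SVP gave them, the barrier in electronic energy above the reactant at its lowest located minimum in the gas phase is 13.8 kcal/mol at B3LYP-D3(BJ)/def2-SVP, 14.6 kcal/mol at B3LYP-D3(BJ)/def2-TZVP, 18.7 kcal/mol at M06-2X/def2-TZVP, 17.4 kcal/mol at ωB97X-D/def2-TZVP and 14.1 kcal/mol at PBE0-D3(BJ)/def2-SVP. The blind forecast of 28.0 kcal/mol for the barrier in electronic energy above the reactant at its lowest located minimum at PBE0-D3(BJ)/def2-SVP//B3LYP-D3(BJ)/def2-SVP in the gas phase was 13.9 kcal/mol too high.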